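In the reaction `C[c:6]1[cH:8]o[c:2](N)[cH:3]1>>C[C:6]1=[CH:3][C:2]2(N)O[CH:8]21`, the reactant is a furan with an amino group on C2 and a methyl group on C6, while C3 and C8 each bear one hydrogen. A class here gathers steps in which the same bonds change; in this step a carbon-carbon bond forms, an aromatic carbon-carbon bond becomes a double bond, two aromatic carbon-carbon bonds become single bonds and two aromatic carbon-oxygen bonds become single bonds; its fellow members are steps that start from one molecule, from a public data set, recomputed here. Membership goes by the changing bonds and by which of them share an atom, not by what else the molecule bears; the largest member has 10 non-hydrogen atoms. In the furan ring, C2 and C8 are the two carbons bonded to the ring oxygen, and C3 and C6 link them on the carbon side of the ring, with C3 next to C2 and C6 next to C8. The amino nitrogen stands directly on C2, one of the two carbons that become bonded to each other, and the methyl carbon stands on C6. The new sigma bond joins the two oxygen-bearing carbons: C2-C8 forms. C2-C3 drops to a single bond, C6-C8 drops to a single bond, and C6-C3 rises to a double bond. The product, `C[C:6]1=[CH:3][C:2]2(N)O[CH:8]12`, holds two new rings that share C2-C8: a three-membered ring of C2, C8 and the oxygen, and a four-membered ring of C2, C3, C6 and C8. C2 is now a saturated carbon bearing the amino group, and C8 is a saturated carbon bearing a hydrogen; the new double bond carries the methyl group at C6 and a hydrogen at C3. One level throughout, B3LYP-D3(BJ)/def2-SVP, geometries and harmonic frequencies included; 298.15 K, an ideal gas at 1 atm; in this class one molecule passes through the saddle point; each barrier is taken from the minimum at the reactant end of the path. The Gibbs free energy of activation is the electronic barrier plus the changes in zero-point energy and thermal enthalpy, plus the entropy term, which is minus the temperature times the change in entropy. A correction of -3.4 kcal/mol leads from this step's barrier of 88.5 kcal/mol in electronic energy to 85.1 kcal/mol in free energy. Taken alone the entropy term amounts to -0.3 kcal/mol; with one molecule, translation is kept and rotation nearly so, and what changes is vibration. 57 of this class's steps give a median correction of -2.7 kcal/mol; their middle four fifths span -3.5 kcal/mol to -1.8 kcal/mol; the step told here lies inside that range. On a further step of the class take 2.7 kcal/mol off the electronic barrier and keep a margin of 0.9 kcal/mol: that held in at least four of five counted steps. Checked on this step itself: 85.8 kcal/mol from the rule, 85.1 kcal/mol from the calculation, a distance of 0.7 kcal/mol, inside the margin.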